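`CC(C)Oc1cc[c:9]2c(c1)[c:5]([C:3](=[O:1])[O-:7])[n:8][o:2]2`

Which bond gives way first when this anion falls apart, the ring's N8-O2 or the C3-C5 link to the carboxylate?

I write the step down: `CC(C)Oc1cc[c:9]2c(c1)[c:5]([C:3](=[O:1])[O-:7])[n:8][o:2]2>>CC(C)Oc1cc[c:9]([O-:2])c([C:5]#[N:8])c1.[C:3](=[O:1])=[O:7]`

As drawn, from left to right, this step is a Kemp decarboxylation, in which a 1,2-benzisoxazole-3-carboxylate loses carbon dioxide as the N-O bond breaks, drawn as one step.

Now I read the reactant. A five-membered ring is fused to a six-membered carbon ring, and that carbon ring carries an isopropoxy group. Inside the fused ring the chain runs C5, N8, O2, C9. C5 also carries the carboxylate group, with C3 joined to O1 and O7. The negative charge stands on O7.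

Now the product side. Two bonds must break: C3-C5 and N8-O2. C3 leaves with both its oxygens as carbon dioxide, with C3-O7 rising to a double bond. C5-N8 rises to a triple bond, the cyano group. O2 stays on C9 and ends as the negatively charged oxygen on the ring. The formal charge has travelled from O7 to O2.

Before I go on, I fix my terms: by bond order is meant the Wiberg bond order in the IAO basis, by charge the IAO charge, at B3LYP-D3(BJ)/ma-def2-SVP (with p functions on hydrogen).

I have three open questions. Do the two breaks happen in a single passage over one saddle point, or is there a stop between them? Which has come further at the saddle point? Where is the charge at that moment?

I settle the shape of the path now. The path runs in one stage.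

Geometry next. At the reactant end I have C3-C5 at 1.53 Å at the reactant end of the path and N8-O2 at 1.40 Å. The saddle point, with a single imaginary frequency of 415i cm-1, has C3-C5 at 1.82 Å and N8-O2 at 2.14 Å at the transition state.

Now the bond orders. The bond order of N8-O2 at the transition state, 0.35, is smaller than that of C3-C5, 0.49. In terms of progress, C3-C5 stands at 47% of its change in bond order at the transition state, while N8-O2 stands at 68% of its change in bond order. That gives me the answer to my opening question: along the path C3-C5 lags behind N8-O2. I put a figure on the balance between the two: the path has a synchronicity of 0.82 at the transition state. On average the two breaking bonds stand at 58% of their change in bond order at the transition state, and the transition state is central.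

And the cyano group in the making? The saddle point has C5-N8 with a bond order of 2.14 at the transition state.

Now the charge. O2 is where the formal charge ends. The calculation has -0.21 e on O2 at the reactant end of the path and -0.54 e on O2 at the transition state.

That leaves the height of the pass and the end of the step. For the energies, unless the sentence names something else, read every energy as electronic energy at ωB97M-V/def2-TZVP on geometries from B3LYP-D3(BJ)/ma-def2-SVP (with p functions on hydrogen) in a conductor-like polarizable continuum model of acetonitrile and every barrier as measured from the reactant at its lowest located minimum; the geometries were optimised in that medium too. Crossing the saddle point costs a 30.7 kcal/mol barrier at ωB97M-V/def2-TZVP//B3LYP-D3(BJ)/ma-def2-SVP (with p functions on hydrogen) in a conductor-like polarizable continuum model of acetonitrile, in electronic energy, above the reactant at its lowest located minimum.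

The step closes with a reaction energy of -19.1 kcal/mol at ωB97M-V/def2-TZVP//B3LYP-D3(BJ)/ma-def2-SVP (with p functions on hydrogen) in a conductor-like polarizable continuum model of acetonitrile, in electronic energy, between the separate, relaxed molecules of the two sides.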